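In `COc1ccc([N+:6](=[CH2:1])[C-:2](C#N)[C:8](C)=[O:4])cc1>>COc1ccc([N:6]2[CH2:1][O:4][C:8](C)=[C:2]2C#N)cc1` one bond has to be made, C1-O4, and no bond has to be broken outright. The step drawn here, read from left to right, is a ring closure of an acyl azomethine ylide to a 4-oxazoline.

On the left, N6 bears the formal positive charge and a double bond to the methylene carbon C1. C2 bears the formal negative charge and the cyano group, and it is joined to N6 and to C8. C8 carries the methyl group and a double bond to the oxygen O4. On the right, neither formal charge remains, and a five-membered ring has appeared. Read around that ring, the atoms run N6, C1, O4, C8, C2 and return to N6. Three further changes come with the new bond, as drawn: N6-C1 drops to a single bond, C8-O4 drops to a single bond, and C2-C8 rises to a double bond. The aryl ring stays on N6, the cyano group on C2 and the methyl group on C8.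

The two drawings fix the connectivity at the ends of the step and leave the route between them open. This discussion treats that one route, as computed for this one molecule. In what comes, unless something else is named, barriers are counted from the minimum at the reactant end of the path and given in electronic energy, in the gas phase, at B3LYP-D3(BJ)/def2-SVP. For the bonds, by bond order is meant the Wiberg bond order in the IAO basis, by charge the IAO charge. The path runs in one stage.

The bond to follow along the path is C1-O4, between the methylene carbon and the oxygen. In the calculation, 26% into the stretch of the path in which the bonds change, the electronic energy at B3LYP-D3(BJ)/def2-SVP in the gas phase stands at 5.9 kcal/mol above the minimum at the reactant end of the path; C1-O4 is 2.26 Å long (bond order 0.22).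

Where does the transition state lie? 49% of the stretch of the path in which the bonds change lies before the transition state.

How high is the transition state? The calculation gives a barrier that comes to 6.8 kcal/mol in electronic energy above the minimum at the reactant end of the path at B3LYP-D3(BJ)/def2-SVP in the gas phase. Beside it stands a barrier that comes to 5.3 kcal/mol in electronic energy above the minimum at the reactant end of the path at ωB97M-V/def2-TZVP//B3LYP-D3(BJ)/def2-SVP in the gas phase.

How far has the forming bond come at the transition state? Early or late is judged here by the bond order: the forming bond has come 34% of its way at the transition state (early under 40%, late over 60%), which makes it early; the place on the way, in per cent of the stretch, is a second measure.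

At what point of the stretch does the change in C1-O4 reach its midpoint? C1-O4 has made half of its change by 62% of the stretch of the path in which the bonds change.

The atoms to look at next are again C1 and O4. On the far side of the transition state, 73% into the stretch of the path in which the bonds change, the electronic energy at B3LYP-D3(BJ)/def2-SVP in the gas phase stands at 4.1 kcal/mol above the minimum at the reactant end of the path; C1-O4 is 1.77 Å long (bond order 0.63). From the point at 73% of that stretch the energy has 10.4 kcal/mol yet to fall to the minimum at the product end of the path. For the step as a whole, the calculation finds a reaction energy of -6.3 kcal/mol in electronic energy between the minima at the two ends of the path at B3LYP-D3(BJ)/def2-SVP in the gas phase.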